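`COC(=O)[N-:4]/[N+:9](C)=[N:8]/C.FC(F)(F)[C:2]#[CH:6]`

Which groups stand at the reacting atoms of this step, which bonds are new on the product side, and which are gone?

A methoxycarbonyl group sits on N4, methyl groups sit on N9 and N8, a trifluoromethyl group sits on C2 and one hydrogen sits on C6, as the reaction shows: `COC(=O)[N-:4]/[N+:9](C)=[N:8]/C.FC(F)(F)[C:2]#[CH:6]>>COC(=O)[N:4]1[N:9](C)[N:8](C)[C:2](C(F)(F)F)=[CH:6]1`. The step drawn here, read from left to right, is a 1,3-dipolar cycloaddition of an azimine to an alkyne.

The left side holds two molecules. The azimine `C/[N:8]=[N+:9](\C)[N-:4]C(=O)OC` is an open chain of three nitrogens, with N9 in the middle and with N4 and N8 at its two ends. N4 carries a formal negative charge and N9 a formal positive charge; a double bond joins N9 to N8, and a single bond joins N9 to N4. The alkyne `[CH:6]#[C:2]C(F)(F)F` has a triple bond between C2 and C6, with C6 at the end of the carbon chain.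

The right side holds one molecule, `COC(=O)[N:4]1[CH:6]=[C:2](C(F)(F)F)[N:8](C)[N:9]1C`, a ring of five atoms: three nitrogens and two carbons, with no formal charge on any atom. Two bonds form, and they close the ring: N8-C2 is a new bond between the methyl-bearing end of the nitrogen chain and the carbon with the trifluoromethyl group, and N4-C6 is a new bond between the nitrogen with the methoxycarbonyl group and the carbon with the hydrogen. No bond breaks as drawn. N8-N9 drops to a single bond. C2-C6 drops to a double bond, the one double bond of the ring.

Reaction energies are differences between the separate, relaxed molecules of the two sides; the comparison is of electronic energies in the gas phase; the two levels differ in how the energy is computed, not in the structures: the geometries are those of B3LYP-D3(BJ)/def2-SVP. This step's reaction energy reads -63.7 kcal/mol at B3LYP/def2-SVP and -71.1 kcal/mol at B3LYP-D3(BJ)/def2-SVP; the shift is -7.4 kcal/mol. Within the class, over 413 counted steps, the shift has its median at -8.1 kcal/mol; -9.8 kcal/mol to -6.8 kcal/mol holds eight of ten; among those counted, this step lies inside that span. With a further step of this class in hand, its reaction energy at B3LYP/def2-SVP less 8.1 kcal/mol stands for the one at B3LYP-D3(BJ)/def2-SVP, usually to within 1.7 kcal/mol (how far that span reaches from its median); the margin tells how well the one level can stand in for the other in this class, not how accurate either is. This step by the rule: -63.7 kcal/mol less 8.1 kcal/mol comes to -71.8 kcal/mol; at B3LYP-D3(BJ)/def2-SVP the calculation gives -71.1 kcal/mol, 0.7 kcal/mol away, inside the margin.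

How often such an estimate holds was counted on some computed cases of the class; for further cases it may hold less often.

This step's reaction energy is better taken from ωB97M-V/def2-TZVP, which on the same geometries gives -68.9 kcal/mol.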